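Which bonds have to be made and broken in `COC(=O)COC(=O)[N:1]=[S@@:4](C)[CH2:2][CH3:5]>>[CH2:5]=[CH2:2].COC(=O)COC(=O)[NH:1][S:4]C`? H5-N1 forms, H5-C5 breaks and C2-S4 breaks, and C5-C2 rises to a double bond. As drawn, from left to right, this step is a syn elimination of a sulfilimine over five centres, the nitrogen taking the beta hydrogen, giving an alkene and a sulfenamide.

What do you see at the reacting atoms of the reactant? S4 carries three groups: a methyl group, an ethyl group bonded through its methylene carbon C2, and N1, which is drawn with a double bond to sulfur. C5 is the methyl carbon of that ethyl group, and H5 is one of its three hydrogens. And what does N1 bear besides sulfur? You find the carbonyl carbon of a carbamate there, and the single-bonded oxygen of that carbamate leads through a methylene group to a methyl ester.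

Now the product side, where two molecules stand. One is ethene, built from C2 and C5. In the other, N1 bears the former H5 and the carbamate carbonyl, its link to sulfur is drawn single, and S4 bears the methyl group and nitrogen.

Electronic energies in the gas phase, barriers from the reactant at its lowest located minimum; both levels on geometries from B3LYP-D3(BJ)/def2-SVP. This step's barrier reads 22.5 kcal/mol at B3LYP/def2-SVP and 22.3 kcal/mol at B3LYP-D3(BJ)/def2-SVP, a move by -0.2 kcal/mol. Over 95 steps of the class, computed alike, that change has a median of 0.0 kcal/mol; its middle eight tenths run from -0.8 kcal/mol to +0.8 kcal/mol: this step lies inside that span. A small median move, 0.0 kcal/mol: the allowance is what to mind; the barrier at B3LYP-D3(BJ)/def2-SVP of a next step computed alike is estimated by its barrier at B3LYP/def2-SVP with the class's median added, give or take 0.8 kcal/mol: in the class itself that held for eight of ten or more of the steps. The bare distance between this step's two barriers is 0.2 kcal/mol; counting the median in, the sum is 22.5 kcal/mol, the distance 0.2 kcal/mol: within the allowance. This step is itself among the 95 steps counted. On the same geometries the more reliable ωB97M-V/def2-TZVP gives this step a barrier of 34.4 kcal/mol.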